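The exam question: how high is the barrier of the step `C[C:4](=[O:8])[N-:2][N+:1]#[C:5]c1ncco1>>C[c:4]1[o:8][c:5](-c2ncco2)[n:1][n:2]1` at four levels of theory, and what does each change of level do to it?

One bond has to be made, C5-O8, and none has to be broken outright. The new bond closes a five-membered ring of O8, C4, N2, N1 and C5 in `C[c:4]1[n:2][n:1][c:5](-c2ncco2)[o:8]1`. Within that ring, C4-O8 drops to a single bond and N2-C4 rises to a double bond, while C5-N1, drawn as a triple bond on the left, stands as a double bond on the right. The formal charges on N1 and N2 are gone from the drawn product. C4 keeps its methyl group, and C5 keeps its oxazole ring. As drawn, from left to right, this step is a ring closure of an N-acyl nitrile imine to a 1,3,4-oxadiazole.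

The saddle point and the minima on both sides were optimised at B3LYP-D3(BJ)/def2-SVP; every other level here is a single point on those structures. The level is B3LYP-D3(BJ)/def2-SVP in the gas phase and the energies are given in electronic energy, unless something else is named; a barrier is counted from the reactant at its lowest located minimum. What does a change of level do to the barrier of this step, and how high is the barrier at each level?

Start with the level that shares its basis set with the level of the geometry. Going from B3LYP-D3(BJ)/def2-SVP to B3LYP/def2-SVP//B3LYP-D3(BJ)/def2-SVP, in electronic energy in the gas phase, moves the barrier, counted from the reactant at its lowest located minimum, by 0.9 kcal/mol, which counts as about the same. Next comes a level that keeps the functional and changes the basis set. Going from B3LYP-D3(BJ)/def2-SVP to B3LYP-D3(BJ)/6-31G(d)//B3LYP-D3(BJ)/def2-SVP, in electronic energy in the gas phase, lowers the barrier, counted from the reactant at its lowest located minimum, by 2.4 kcal/mol. The last level changes both the functional and the basis set. Going from B3LYP-D3(BJ)/def2-SVP to ωB97X-D/6-311+G(d,p)//B3LYP-D3(BJ)/def2-SVP, in electronic energy in the gas phase, moves the barrier, counted from the reactant at its lowest located minimum, by 0.9 kcal/mol, which counts as about the same.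

Now the barriers themselves, in the same sequence, with the level of the geometry at the head. The ring closure faces a 7.1 kcal/mol barrier in electronic energy above the reactant at its lowest located minimum at B3LYP-D3(BJ)/def2-SVP in the gas phase. Next, the calculation has an 8.0 kcal/mol barrier in electronic energy above the reactant at its lowest located minimum at B3LYP/def2-SVP//B3LYP-D3(BJ)/def2-SVP in the gas phase. The same saddle point then carries a 4.7 kcal/mol barrier in electronic energy above the reactant at its lowest located minimum at B3LYP-D3(BJ)/6-31G(d)//B3LYP-D3(BJ)/def2-SVP in the gas phase. The series ends with a 6.2 kcal/mol barrier in electronic energy above the reactant at its lowest located minimum at ωB97X-D/6-311+G(d,p)//B3LYP-D3(BJ)/def2-SVP in the gas phase.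

What separates the two ends of the step, the open chain and the finished ring? The step has a -33.7 kcal/mol reaction energy in electronic energy between the separate, relaxed molecules of the two sides at B3LYP-D3(BJ)/def2-SVP in the gas phase. Next stands a -33.0 kcal/mol reaction energy in electronic energy between the separate, relaxed molecules of the two sides at B3LYP/def2-SVP//B3LYP-D3(BJ)/def2-SVP in the gas phase. The third value is a -37.6 kcal/mol reaction energy in electronic energy between the separate, relaxed molecules of the two sides at B3LYP-D3(BJ)/6-31G(d)//B3LYP-D3(BJ)/def2-SVP in the gas phase. The closing value is a -40.0 kcal/mol reaction energy in electronic energy between the separate, relaxed molecules of the two sides at ωB97X-D/6-311+G(d,p)//B3LYP-D3(BJ)/def2-SVP in the gas phase.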